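Bonds to make and break, by label, straight from the drawing: `c1cc(C2CCCC2)[n:2][c:8]([N:9]=[N+:7]=[N-:6])c1>>c1cc(C2CCCC2)[n:2]2[n:6][n:7][n:9][c:8]2c1`. As drawn, from left to right, this step is an azide-tetrazole ring closure. N2-N6 is the one bond that forms, and no bond breaks as drawn. The reactant is a pyridine ring with a substituent on each of the two carbons flanking its nitrogen, N2: a cyclopentyl group on one, and on the other, C8, an azide chain attached through N9. Along that chain, N9 is joined to N7, which carries a formal plus charge, and N7 is joined to the terminal N6, which carries a formal minus charge. N2 has two neighbours in the reactant, both ring carbons, and N6 becomes its third in the product. The new five-membered ring is made of N2, N6, N7, N9 and C8, and it shares N2 and C8 with the six-membered ring. C8-N9, drawn as a single bond in the azide, gains double-bond character as a bond of that new ring. The product is drawn with no formal charges. The cyclopentyl group stands on the carbon next to N2, the atom that takes on the new bond. No structure was relaxed in a solvent model: each such model acts on the gas-phase geometries as they are; barriers are heights above the reactant at its lowest located minimum; barriers are told in electronic energy, at B3LYP-D3(BJ)/def2-SVP. This step has a barrier of 19.5 kcal/mol in the gas phase and one of 18.8 kcal/mol in a conductor-like polarizable continuum model of toluene, a shift of -0.7 kcal/mol with the change of medium. Across the 414 steps counted in this class, the shift of the barrier has -0.6 kcal/mol as its median and -0.9 kcal/mol to -0.2 kcal/mol as the span of eight in ten; this step is one of the counted; it lies within that span. For a further step that belongs to this class, its barrier in the gas phase less 0.6 kcal/mol stands for the one in the conductor-like model of toluene; the margin on that is 0.4 kcal/mol, the span's greatest distance from the median; the margin speaks of the shift alone and leaves open whether the continuum model is right; with 0.4 kcal/mol of margin on 0.6 kcal/mol, eight cases of ten share the sign of the shift, while its size runs from -0.9 kcal/mol to -0.2 kcal/mol. With this step's own numbers the rule reads 19.5 kcal/mol less 0.6 kcal/mol, or 18.9 kcal/mol; the barrier computed in the conductor-like model of toluene is 18.8 kcal/mol, a distance of 0.1 kcal/mol, inside the margin; without the 0.6 kcal/mol of the rule the gap is 0.7 kcal/mol.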